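`C[CH2:7][C@@H:8]1[C@@H]2C[C@@H]2[O:6]1`

Three bonds have to be dealt with by label before anything else is believed. C7-H8 forms, C8-H8 breaks, and C7-C8 breaks. The whole change is `C[CH2:7][C@@H:8]1[C@@H]2C[C@@H]2[O:6]1>>C1[C@@H]2[C@H]1[O+:6]=[C-:8]2.C[CH3:7]`.

What do the drawings alone show? In the reactant `C[CH2:7][C@@H:8]1[C@@H]2C[C@@H]2[O:6]1`, C8 is a ring carbon that carries the hydrogen H8, the ring oxygen O6 and the methylene carbon C7 of an ethyl group. On the product side the ethyl group has left with H8 as ethane, `C[CH3:7]`. What remains is the bicyclic fragment `C1[C@@H]2[C@H]1[O+:6]=[C-:8]2`, in which C8 has neither the hydrogen nor the ethyl group and is drawn with a negative formal charge next to a positively charged O6. The hydrogen therefore passes from C8 to the neighbouring C7, and the three atoms C7, C8 and H8 make up the ring at the transition state, with O6 standing outside it.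

The drawings leave several things open. Where on the path does the transition state lie? How far has each of the three bonds come there? How high is the climb?

Two conventions have to be fixed, or no number means anything. For the bonds, by bond order is meant the Wiberg bond order in the IAO basis, by charge the IAO charge. For the energies, energies are given in electronic energy at B3LYP-D3(BJ)/def2-SVP in the gas phase, unless something else is named, and a barrier is counted from the minimum at the reactant end of the path.

Now to the path itself, starting on the reactant side of the summit. The things to look at are the distance of H8 from C7, its hold on C8, and the link between the two carbons: 26% into the stretch of the path in which the bonds change, the electronic energy at B3LYP-D3(BJ)/def2-SVP in the gas phase stands at 82.7 kcal/mol above the minimum at the reactant end of the path; C7-H8 is 1.73 Å long (bond order 0.09), C8-H8 is 1.11 Å long (0.84), C7-C8 is 2.29 Å long (0.68).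

Where is the summit? The calculation finds that the transition state comes at 34% of the stretch of the path in which the bonds change, and judged by how far the bond changes have come, the transition state is early.

How do the three bonds stand against each other at that place? Here C7-C8 is further along than C8-H8 at the transition state, and at the transition state, C7-H8 is less advanced than C7-C8.

Is there a pause anywhere between these changes? In the computed profile along the path the bonds change in one stage.

What does the summit cost? The path's own top gives a barrier of 86.2 kcal/mol in electronic energy above the minimum at the reactant end of the path at B3LYP-D3(BJ)/def2-SVP in the gas phase. A second energy on the same geometry yields a barrier of 91.5 kcal/mol in electronic energy above the minimum at the reactant end of the path at ωB97M-V/def2-TZVP//B3LYP-D3(BJ)/def2-SVP in the gas phase.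

One question is left, and it concerns the product end. Has ethane truly come free of C8, and where does the energy stand then? Look once again at the same three distances: 98% into the stretch of the path in which the bonds change, the electronic energy at B3LYP-D3(BJ)/def2-SVP in the gas phase stands at 71.2 kcal/mol above the minimum at the reactant end of the path; C7-H8 is 1.10 Å long (bond order 0.89), C8-H8 is 2.01 Å long (0.07), C7-C8 is 2.91 Å long (0.06).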